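Look at the reactant before asking anything of it: `CC[C:4](=[O:1])[CH-:8][N+:7]#[C:5]c1ccccc1Cl`. An ethyl group sits on the carbonyl carbon C4, whose oxygen is O1. C4 is joined to C8, which is drawn with a negative charge and one hydrogen. C8 is joined to N7, which is drawn with a positive charge, and N7 is triple-bonded to C5, the carbon that carries the 2-chlorophenyl group.

The change as drawn is `CC[C:4](=[O:1])[CH-:8][N+:7]#[C:5]c1ccccc1Cl>>CC[c:4]1[o:1][c:5](-c2ccccc2Cl)[n:7][cH:8]1`. One new bond appears: C5-O1 forms, and the open chain closes on itself. Other bonds are redrawn as well. C4-O1 drops to a single bond and C8-C4 rises to a double bond. C5-N7 is drawn triple in the reactant and double in the product. The product as drawn holds a five-membered ring of three carbons, one nitrogen and one oxygen.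

What differs from member to member? Only the group on C5, the atom that takes up O1. The ethyl group on C4 and the hydrogen on C8 stay the same throughout.

The members fall into two groups of three, according to the atom attached to C5. In the first group that atom belongs to a phenyl ring. The 2-chlorophenyl member and the 2-methoxyphenyl member, `CCC(=O)[CH-][N+]#Cc1ccccc1OC`, each bear one substituent on the ring carbon next to the attachment: chlorine in the one, a methoxy group in the other. The pentafluorophenyl member, `CCC(=O)[CH-][N+]#Cc1c(F)c(F)c(F)c(F)c1F`, has fluorine on all five free ring positions, both neighbours of the attachment included.

In the second group the attached atom is a carbon with four single bonds. In the dimethoxymethyl member, `CCC(=O)[CH-][N+]#CC(OC)OC`, that carbon carries two methoxy groups and a hydrogen. In the (methoxycarbonyl)methyl member, `CCC(=O)[CH-][N+]#CCC(=O)OC`, it is a methylene link to an ester group. In the cyclopentyl member, `CCC(=O)[CH-][N+]#CC1CCCC1`, it belongs to a ring of five carbons.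

Does this division into two groups show up in the energies? The drawing cannot say. Three things have to be known: the height of the barrier, the energy of the whole change, and the charges on the two atoms of the new bond.

Start with the barrier, and with what the energies refer to. Here the level is ωB97M-V/def2-TZVP//B3LYP-D3(BJ)/def2-SVP in the gas phase, energies are told in electronic energy and a barrier is measured from the reactant at its lowest located minimum, save where something else is named. How high is the climb for each member? The calculation arranges them as follows, in rising order of the barrier in electronic energy above the reactant at its lowest located minimum at ωB97M-V/def2-TZVP//B3LYP-D3(BJ)/def2-SVP in the gas phase: the 2-chlorophenyl member, 0.6 kcal/mol, and the 2-methoxyphenyl member, 0.6 kcal/mol, and the cyclopentyl member, 0.8 kcal/mol, and the pentafluorophenyl member, 1.1 kcal/mol, and the (methoxycarbonyl)methyl member, 1.6 kcal/mol, about the same; the dimethoxymethyl member, 3.3 kcal/mol. The whole spread comes to a range of 2.7 kcal/mol between the lowest and the highest value of the barrier in electronic energy above the reactant at its lowest located minimum at ωB97M-V/def2-TZVP//B3LYP-D3(BJ)/def2-SVP in the gas phase in the series.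

A barrier leaves open how much energy the complete change gives back. Does that quantity shift with the group on C5? Among the members with a phenyl ring, the calculation arrives at a reaction energy of -46.0 kcal/mol in electronic energy between the reactant and the product, each at its lowest located minimum at ωB97M-V/def2-TZVP//B3LYP-D3(BJ)/def2-SVP in the gas phase for the 2-chlorophenyl member. Beside it stands a reaction energy of -45.2 kcal/mol in electronic energy between the reactant and the product, each at its lowest located minimum at ωB97M-V/def2-TZVP//B3LYP-D3(BJ)/def2-SVP in the gas phase for the 2-methoxyphenyl member. The third of this group comes to a reaction energy of -47.0 kcal/mol in electronic energy between the reactant and the product, each at its lowest located minimum at ωB97M-V/def2-TZVP//B3LYP-D3(BJ)/def2-SVP in the gas phase for the pentafluorophenyl member. The second group opens with a reaction energy of -46.3 kcal/mol in electronic energy between the reactant and the product, each at its lowest located minimum at ωB97M-V/def2-TZVP//B3LYP-D3(BJ)/def2-SVP in the gas phase for the cyclopentyl member. Next comes a reaction energy of -49.1 kcal/mol in electronic energy between the reactant and the product, each at its lowest located minimum at ωB97M-V/def2-TZVP//B3LYP-D3(BJ)/def2-SVP in the gas phase for the (methoxycarbonyl)methyl member. The remaining member has a reaction energy of -47.0 kcal/mol in electronic energy between the reactant and the product, each at its lowest located minimum at ωB97M-V/def2-TZVP//B3LYP-D3(BJ)/def2-SVP in the gas phase for the dimethoxymethyl member.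

One question remains. How far along is the path at the top of the barrier, and what charge stands on C5 and O1 there? The charges are IAO charges and the bond orders are of Wiberg's kind, in the IAO basis, at B3LYP-D3(BJ)/def2-SVP. On the position of the saddle point, the transition state is early in all six members. Now the carbon of the new bond. In rising order of the charge on C5 at the transition state: the dimethoxymethyl member, 0.10 e, and the pentafluorophenyl member, 0.10 e, about the same; the (methoxycarbonyl)methyl member, 0.13 e; the cyclopentyl member, 0.17 e; the 2-chlorophenyl member, 0.21 e, and the 2-methoxyphenyl member, 0.22 e, about the same. And its oxygen? The calculation places -0.46 e on O1 at the transition state of the dimethoxymethyl member, -0.44 e on O1 at the transition state of the pentafluorophenyl member and -0.47 e on O1 at the transition state of the (methoxycarbonyl)methyl member. For the remaining three members it has -0.52 e on O1 at the transition state of the cyclopentyl member, -0.50 e on O1 at the transition state of the 2-chlorophenyl member and -0.51 e on O1 at the transition state of the 2-methoxyphenyl member.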